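Bonds to make in `[CH2:3]=[N+:5]=[N-:7].O=[N+]([O-])c1ccc([C:1]#[CH:8])cc1>>O=[N+]([O-])c1ccc([C:1]2=[CH:8][CH2:3][N:5]=[N:7]2)cc1`: C3-C8 forms and N7-C1 forms, and the new ring closes through C1, C8, C3, N5 and N7. As drawn, C3-N5 drops to a single bond, and C8-C1 goes from a triple bond to a double bond. Nothing comes apart altogether.

Partners for this member: `[CH2:3]=[N+:5]=[N-:7]` and the 4-nitrophenyl alkyne `[CH:8]#[C:1]c1ccc([N+](=O)[O-])cc1`. The one change: swap the alkyne for `[CH:8]#[C:1]c1ccc(F)cc1`, the 4-fluorophenyl member, and leave `[CH2:3]=[N+:5]=[N-:7]` untouched. The aryl group stands on C1, an atom that gains a bond, N7-C1. Its neighbour C8 carries only hydrogen. The part that actually differs, nitro or fluorine, is further off, at the ring position opposite the carbon that bears C1.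

Open questions. What does the swap do to the barrier? Does it reach C3-C8, N7-C1, or both? Does the end of the step move?

Energies now: what follows is electronic energy at ωB97M-V/def2-TZVP on geometries from B3LYP-D3(BJ)/def2-SVP in the gas phase wherever nothing else is named, with each barrier counted from the separated molecules. Going across the pair, from the 4-nitrophenyl member to the 4-fluorophenyl member the barrier in electronic energy above the separated molecules at ωB97M-V/def2-TZVP//B3LYP-D3(BJ)/def2-SVP in the gas phase goes up by 2.2 kcal/mol, from 14.9 kcal/mol to 17.1 kcal/mol.

Next, the transition states, one bond at a time. Bond orders are Wiberg bond orders in the IAO basis, at B3LYP-D3(BJ)/def2-SVP. Start with the bond that lands on the carbon carrying the aryl group. How long is N7-C1 in each member? N7-C1 at the transition state of the 4-nitrophenyl member, 2.58 Å, is longer than that bond at the transition state of the 4-fluorophenyl member, 2.52 Å. Then the bond at the carbon carrying only hydrogen, and the overall progress of the two new bonds. The two members are about the same in the C3-C8 distance and the mean share of their change in bond order that the two forming bonds have made, all at the transition state.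

Within each member, which new bond has come further? Taking them one at a time, at the transition state of the 4-nitrophenyl member, C3-C8 is further along than N7-C1, and C3-C8 is further along than N7-C1 at the transition state of the 4-fluorophenyl member. How evenly do the two bonds change? The synchronicity at the transition state of the 4-nitrophenyl member, 0.62, is smaller than that at the transition state of the 4-fluorophenyl member, 0.69. Where on the path does the saddle point stand? The transition state is early in both members.

And where does the step end, with the ring closed in `O=[N+]([O-])c1ccc(C2=CCN=N2)cc1` and `Fc1ccc(C2=CCN=N2)cc1`? The reaction energy in electronic energy between the separate, relaxed molecules of the two sides at ωB97M-V/def2-TZVP//B3LYP-D3(BJ)/def2-SVP in the gas phase for the 4-nitrophenyl member, -58.1 kcal/mol, and that for the 4-fluorophenyl member, -57.8 kcal/mol, are about the same. One more look at the barrier pair: the barrier in electronic energy above the separated molecules at B3LYP-D3(BJ)/def2-SVP in the gas phase for the 4-fluorophenyl member, 13.1 kcal/mol, is higher than that for the 4-nitrophenyl member, 10.3 kcal/mol.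

And the barrier against the N7-C1 distance at the transition state? In this pair the lower barrier in electronic energy above the separated molecules at ωB97M-V/def2-TZVP//B3LYP-D3(BJ)/def2-SVP in the gas phase goes with the longer N7-C1 distance at the transition state.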